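Which bonds change in `O=C1CC[N+:5](=[CH2:7])[N-:1]1.Fc1ccc([C:4]#[CH:9])cc1>>O=C1CC[N:5]2[CH2:7][CH:9]=[C:4](c3ccc(F)cc3)[N:1]12`, and how far does its barrier depend on the kind of calculation?

Two bonds have to be made, C7-C9 and N1-C4, and each joins an atom of one molecule to an atom of the other. The step drawn here, read from left to right, is a 1,3-dipolar cycloaddition of an azomethine imine to an alkyne.

One reactant is a five-membered ring of N1, N5, two methylene carbons and a carbonyl carbon, with N1 bonded directly to N5 and to the carbonyl carbon. N5 carries the formal positive charge and a double bond out of the ring to the methylene carbon C7, while N1 carries the formal negative charge. The other reactant is a terminal alkyne: C9 bears one hydrogen, and C4 bears a phenyl ring with a fluorine para to the alkyne. In the same step, C7-N5 drops to a single bond, and C9-C4, a triple bond in the alkyne, is a double bond in the product. What is new in the product is a second five-membered ring of N1, N5, C7, C9 and C4, which shares both nitrogens with the old ring and leaves N1 and N5 with no formal charge.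

Electronic energies in the gas phase, barriers from the separated molecules; both levels on geometries from B3LYP-D3(BJ)/def2-SVP. At B3LYP/def2-SVP this step's barrier is 12.0 kcal/mol, at B3LYP-D3(BJ)/def2-SVP 3.2 kcal/mol: a move by -8.8 kcal/mol. Computed alike, 392 steps of its class show a median move of -8.6 kcal/mol; between -10.1 kcal/mol and -7.3 kcal/mol fall eight of ten moves: this step lies inside that span. For a next step computed alike, put the B3LYP-D3(BJ)/def2-SVP barrier at the B3LYP/def2-SVP barrier plus the class's median, allowance 1.5 kcal/mol: among the steps counted the allowance covered eight of ten or more. This step's own two misses: 8.8 kcal/mol with nothing added, 0.2 kcal/mol with the median added (3.4 kcal/mol against 3.2 kcal/mol); the second is within the allowance. This step is one of the 392 steps counted.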